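What did the forecaster have? It had the structures, the bonds that change, the level, the medium and the question. It had no number of the calculation: no length, no energy, no charge. I start from the same place, with the drawing. Here is the step: `FC(F)(F)c1ccc([N:5]=[N+:6]=[N-:2])cc1.C/[CH:9]=[CH:1]\CC#N>>C[C@H:9]1[N:2]=[N:6][N:5](c2ccc(C(F)(F)F)cc2)[C@H:1]1CC#N`. The step drawn here, read from left to right, is a 1,3-dipolar cycloaddition of an azide to an alkene. Partner A is `[N-:2]=[N+:6]=[N:5]c1ccc(C(F)(F)F)cc1`, which bears N2, N5 and N6, and partner B is `C/[CH:9]=[CH:1]\CC#N`, which bears C1 and C9.

I read the atoms off first. N5 carries the aryl ring, and that ring carries the trifluoromethyl group. N6 is the middle nitrogen. N2 is the terminal one. C9 carries the methyl group. C1 carries the cyanomethyl group. Two bonds form: N5-C1 and N2-C9. C1-C9 drops to a single bond. N5-N6 drops to a single bond. The product has a ring of five atoms: N5, N6, N2, C9 and C1. The cyano group and the aryl ring stay outside it. That much is settled by the drawing.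

Now the forecast. The forecaster expected the filled orbital of partner B to donate into the empty orbital of partner A. It reasoned that the trifluoromethyl group would lower the frontier orbitals of partner A. It argued that partner A would pay for bending and that partner B would pay for partly breaking its double bond. It thought the cis arrangement would add a slight cost. It thought the trifluoromethyl group would take off about as much. The forecaster guessed one figure for the barrier on those grounds. It expected N2-C9 to be the shorter forming bond, since that should be the stronger orbital interaction. It expected N5-C1 to be the longer one. Both should stay beyond single-bond length, and the double bond of partner B should stay largely intact. The forecaster concluded that the transition state would be early.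

I turn to the calculation now. The path has a single stage. One convention for the energies comes next: what follows is enthalpy at ωB97M-V/def2-TZVP on geometries from B3LYP-D3(BJ)/def2-SVP in the gas phase, with each barrier counted from the separated molecules, wherever nothing else is named.

I begin with what the reshaping of each partner costs. The electronic distortion energy of partner B at B3LYP-D3(BJ)/def2-SVP in the gas phase, 9.1 kcal/mol, is smaller than that of partner A, 23.3 kcal/mol. Against those costs stands an electronic interaction energy of -20.2 kcal/mol between the two distorted partners at the transition state at B3LYP-D3(BJ)/def2-SVP in the gas phase. I check the balance. The 23.3 kcal/mol of electronic energy to distort partner A, the 9.1 kcal/mol of electronic energy to distort partner B and the electronic interaction energy of -20.2 kcal/mol between them add up to the barrier of 12.2 kcal/mol in electronic energy above the separated molecules at B3LYP-D3(BJ)/def2-SVP in the gas phase. I still need the climb that I carry forward. I write it down as a barrier of 19.5 kcal/mol at ωB97M-V/def2-TZVP//B3LYP-D3(BJ)/def2-SVP in the gas phase, in enthalpy, above the separated molecules. The blind forecast of 24.0 kcal/mol for the barrier in enthalpy above the separated molecules at ωB97M-V/def2-TZVP//B3LYP-D3(BJ)/def2-SVP in the gas phase proved 4.5 kcal/mol too high. For the whole step I note a reaction energy of -29.2 kcal/mol at ωB97M-V/def2-TZVP//B3LYP-D3(BJ)/def2-SVP in the gas phase, in enthalpy, between the separate, relaxed molecules of the two sides.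

On to the geometry of the saddle point. I take the bond at the aryl nitrogen. The optimised structure has N5-C1 at 2.19 Å at the transition state. The forecast of 2.35 Å for N5-C1 proved 0.16 Å too long. Then the bond at the terminal nitrogen. Here the calculation has N2-C9 at 2.07 Å. The forecast of 2.15 Å for N2-C9 proved 0.08 Å too long, which counts as a hit. For scale I look at the ring itself, where I find N5-C1 at 1.46 Å at the product end of the path and N2-C9 at 1.49 Å.

Lengths are one measure, and bond orders are another. Bond orders are Wiberg bond orders in the IAO basis and charges are IAO charges, at B3LYP-D3(BJ)/def2-SVP. For the two new bonds at the saddle point I read an N5-C1 bond order of 0.31 at the transition state and an N2-C9 bond order of 0.39. The bonds already present in the partners come in at an N5-N6 bond order of 1.37, a C1-C9 bond order of 1.50 and an N2-N6 bond order of 2.08. I put the new bonds on a scale from start to end. N5-C1 stands at 32% of its change in bond order, and N2-C9 stands at 40% of its change in bond order. I take the mean of the two. The two forming bonds have made 36% of their change in bond order on average. That leaves one question: where does the saddle point stand on the path? The blind forecast that the transition state would be early holds: the transition state is early.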